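How close can a forecast from the structures alone come to the barrier and the transition state of this step?

Let us go through one case slowly, item by item. Start with what the forecaster could see, and what not. It saw the two structures, the bonds that change, the level, the medium and what was asked, and it saw no number of the calculation. The reaction as drawn is `COC(=O)[N:1]=[N+:9]=[N-:2].CC(=O)[C:8](C)=[CH2:3]>>COC(=O)[N:1]1[N:9]=[N:2][C@:8](C)(C(C)=O)[CH2:3]1`. As drawn, from left to right, this step is a 1,3-dipolar cycloaddition of an azide to an alkene. Partner A is `COC(=O)[N:1]=[N+:9]=[N-:2]`, which bears N1, N2 and N9, and partner B is `[CH2:3]=[C:8](C)C(C)=O`, which bears C3 and C8.

Read the drawing atom by atom. N1 carries the ester group, and N9 stands between N1 and N2 in the chain of three nitrogens. C3 is the methylene end of the double bond, and C8 carries a methyl group and an acetyl group. Two bonds form, N1-C3 and N2-C8, so a ring closes. The product ring holds five atoms: N1, N9, N2, C8 and C3. C3-C8 drops to a single bond, and N1-N9 drops to a single bond as well.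

Now to the forecast. The forecaster reasoned that the ester group would pull density from the azide. It reasoned that the acetyl group would pull density from the double bond. It judged this pairing to be mismatched. The forecaster expected neither frontier-orbital interaction to be strongly favorable, and it expected a barrier on the high side. The forecaster reasoned that N2 would have to approach a fully substituted carbon at C8. It expected N2-C8 to stay noticeably longer than N1-C3, and it expected the methylene end to offer N1 an easier approach. The forecaster judged that a partly formed ring and a moderately exothermic step would make the transition state central.

Now to the calculation, starting with the energies. The level is ωB97M-V/def2-TZVP//B3LYP-D3(BJ)/def2-SVP in the gas phase, the energies are given in enthalpy and a barrier is counted from the separated molecules, unless something else is named. Across the two sides of the step, the calculation arrives at a -26.9 kcal/mol reaction energy at ωB97M-V/def2-TZVP//B3LYP-D3(BJ)/def2-SVP in the gas phase, in enthalpy, between the separate, relaxed molecules of the two sides. The climb to the saddle point comes next. Keeping the structures of the saddle point and of the minima on both sides as B3LYP-D3(BJ)/def2-SVP gave them, the barrier in enthalpy above the separated molecules in the gas phase is 12.6 kcal/mol at B3LYP-D3(BJ)/def2-SVP, 19.2 kcal/mol at B3LYP/6-31G(d), 12.2 kcal/mol at B3LYP-D3(BJ)/6-31G(d), 18.7 kcal/mol at ωB97X-D/6-311+G(d,p) and 20.1 kcal/mol at ωB97M-V/def2-TZVP. The blind forecast of 25.0 kcal/mol for the barrier in enthalpy above the separated molecules at ωB97M-V/def2-TZVP//B3LYP-D3(BJ)/def2-SVP in the gas phase turned out 4.9 kcal/mol too high.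

Now the geometry of that saddle point. Its reacting atoms form a ring of five atoms, and the shape is s-cis: the oxygen of the carbonyl group on C8 lies on the same side of its bond to C8 as the double bond C3-C8. The optimised structure has a single imaginary frequency of 341i cm-1. Take the forming bond at the methylene end. The calculation places N1-C3 at 2.09 Å at the transition state. The forecast of 2.10 Å for N1-C3 turned out 0.01 Å too long, which counts as a hit. Then go to the carbon with the acetyl group. Here the computed distance is N2-C8 at 2.28 Å. The forecast of 2.40 Å for N2-C8 turned out 0.12 Å too long, which counts as a hit. For scale, the finished ring has N1-C3 at 1.46 Å at the product end of the path and N2-C8 at 1.50 Å. Look next at how the imaginary mode moves these atoms. Of the stretching of the two forming bonds in the imaginary mode, N1-C3 makes up 41%, and of the stretching of the two forming bonds in the imaginary mode, N2-C8 makes up 59%. Along the path the bonds change in one stage.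

How far has the bonding come at this point? By bond order is meant the Wiberg bond order in the IAO basis, by charge the IAO charge, at B3LYP-D3(BJ)/def2-SVP. The new bonds stand at N1-C3 with a bond order of 0.35 at the transition state and N2-C8 with a bond order of 0.28. In the azide and the alkene, the saddle point has N1-N9 with a bond order of 1.36, C3-C8 with a bond order of 1.49 and N9-N2 with a bond order of 2.18. Between the partners, partner A has taken up 0.05 e of charge at the transition state, and partner B has given up 0.05 e of charge at the transition state.

That leaves the question of where the transition state lies on the path. N1-C3 has covered 36% of the way to its product bond order at the transition state, and N2-C8 has covered 29% of the way to its product bond order. The two forming bonds have made 33% of their change in bond order on average. The forming bonds show a synchronicity of 0.90 at the transition state. The blind forecast that the transition state would be central does not hold: this is an early transition state.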